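Both paths begin with the same two molecules, the nitrile oxide `Clc1ccccc1[C:7]#[N+:1][O-:2]` and the bromoalkyne `C[C:4]#[C:5]Br`. In the nitrile oxide, C7 carries the chlorophenyl ring, and the chain runs from C7 through N1 to O2. In the alkyne, C4 carries the methyl group, C5 carries the bromine, and a triple bond joins the two. Two bonds form on each path, and each product has a five-membered ring holding C7, N1, O2, C4 and C5.

The fork lies in which alkyne carbon goes to which end of the chain. On the bromo-bearing carbon at oxygen path, drawn as `Clc1ccccc1[C:7]#[N+:1][O-:2].C[C:4]#[C:5]Br>>C[c:4]1[c:7](-c2ccccc2Cl)[n:1][o:2][c:5]1Br`, the new bonds are C7-C4 and O2-C5. The product is `C[c:4]1[c:7](-c2ccccc2Cl)[n:1][o:2][c:5]1Br`, with bromine on the ring carbon joined to O2. On the bromo-bearing carbon at carbon path, drawn as `Clc1ccccc1[C:7]#[N+:1][O-:2].C[C:4]#[C:5]Br>>C[c:4]1[o:2][n:1][c:7](-c2ccccc2Cl)[c:5]1Br`, the new bonds are C7-C5 and O2-C4. The product is `C[c:4]1[o:2][n:1][c:7](-c2ccccc2Cl)[c:5]1Br`, with bromine on the ring carbon joined to C7 and methyl on the ring carbon joined to O2.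

Two things are open. How far have the new bonds come at each transition state, and does one of them run ahead of its partner? And how high is each barrier, counted from the same starting pair?

Bond orders are Wiberg bond orders in the IAO basis and charges are IAO charges, at B3LYP-D3(BJ)/def2-SVP.

Take the product with bromine beside oxygen. The optimised saddle point leading to it has lengths of 2.27 Å for C7-C4 and 2.30 Å for O2-C5 at the transition state of the bromo-bearing carbon at oxygen path. At the transition state of the bromo-bearing carbon at oxygen path, C7-C4 and O2-C5 are about equally far along.

Now turn to the rival product, with bromine beside C7. Here the calculation finds lengths of 2.26 Å for C7-C5 and 2.33 Å for O2-C4 at the transition state of the bromo-bearing carbon at carbon path. At the transition state of the bromo-bearing carbon at carbon path, C7-C5 and O2-C4 are about equally far along.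

Where do the two saddle points stand on the way from reactants to product? The transition state is early in both paths.

Energies come next. Unless the sentence names something else, read every energy as electronic energy at ωB97M-V/def2-TZVP on geometries from B3LYP-D3(BJ)/def2-SVP in the gas phase and every barrier as measured from the separated molecules. How high are the two barriers? Going from the bromo-bearing carbon at oxygen path to the bromo-bearing carbon at carbon path lowers the barrier in electronic energy above the separated molecules at ωB97M-V/def2-TZVP//B3LYP-D3(BJ)/def2-SVP in the gas phase by 2.3 kcal/mol, from 17.3 kcal/mol to 15.0 kcal/mol. With both barriers in hand, the bromo-bearing carbon at carbon path is favoured over the bromo-bearing carbon at oxygen path, of the paths computed.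

What sets the two saddle points apart? Begin with the carbon that carries the chlorophenyl ring. The charge on C7 at the transition state of the bromo-bearing carbon at oxygen path, 0.02 e, and that at the transition state of the bromo-bearing carbon at carbon path, 0.04 e, are about the same.

The alkyne carbons are next. One saddle point carries -0.07 e on C4 at the transition state of the bromo-bearing carbon at oxygen path and -0.17 e on C5. The other carries -0.23 e on C5 at the transition state of the bromo-bearing carbon at carbon path and 0.01 e on C4.

What about the oxygen end of the chain? The charges there are -0.29 e on O2 at the transition state of the bromo-bearing carbon at oxygen path and -0.31 e on O2 at the transition state of the bromo-bearing carbon at carbon path.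

And the two finished rings? The reaction energy in electronic energy between the separate, relaxed molecules of the two sides at ωB97M-V/def2-TZVP//B3LYP-D3(BJ)/def2-SVP in the gas phase on the bromo-bearing carbon at carbon path, -87.2 kcal/mol, is lower than that on the bromo-bearing carbon at oxygen path, -84.9 kcal/mol.

The two saddle points can also be compared by a second energy, and there the barrier in electronic energy above the separated molecules at B3LYP-D3(BJ)/def2-SVP in the gas phase on the bromo-bearing carbon at carbon path, 11.2 kcal/mol, is lower than that on the bromo-bearing carbon at oxygen path, 13.4 kcal/mol.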